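In `C[NH:6][CH:4](N)[N:9]=[C:1](N)N>>C[NH:6][C:1](N)(N)/[N:9]=[CH:4]/N`, the bond to be made is N6-C1 and the bond to be broken is C4-N6. The class of this step gathers steps that start from one molecule, drawn from a public data set and recomputed alike, in each of which, as here, a carbon-nitrogen bond forms, a carbon-nitrogen bond breaks, a carbon-nitrogen single bond becomes a double bond and a carbon-nitrogen double bond becomes a single bond. The sorting looks at the changing bonds and at which of them share an atom, at nothing beyond in the molecule; the members hold up to 10 non-hydrogen atoms. The reactant is an open chain with one methyl group at its end, and that methyl group stands on N6, which also bears one hydrogen and is bonded to C4. C4 is a saturated carbon with one hydrogen, an amino group, N6 and N9 around it. N9 bears no hydrogen and bridges C4 and C1, single-bonded to the former and double-bonded to the latter. C1 carries two amino groups besides N9. N6, with its methyl group and hydrogen, passes from C4 to C1, two carbons that share N9 as neighbour. C1-N9 drops to a single bond and C4-N9 rises to a double bond in the same step. At the saddle point, C1, N6, C4 and N9 form a ring of four atoms. New in the product are a C1 that bears four nitrogens, namely N6, N9 and the two amino groups, and a C4 that bears one hydrogen and the amino group and is double-bonded to N9. Gas phase, electronic energies, barriers from the minimum at the reactant end of the path; the geometries come from B3LYP-D3(BJ)/def2-SVP. Between B3LYP/def2-SVP and B3LYP-D3(BJ)/def2-SVP this step's barrier moves by -0.7 kcal/mol: from 55.6 kcal/mol to 54.9 kcal/mol. Eight of ten of the 116 steps of its class computed alike show a move between -2.3 kcal/mol and 0.0 kcal/mol, with a median of -0.7 kcal/mol: this step lies inside that span. The class's median move, -0.7 kcal/mol, is smaller than the allowance, so it is the allowance that counts; take the barrier at B3LYP/def2-SVP of a next step computed alike and add the median of its class; the barrier at B3LYP-D3(BJ)/def2-SVP should lie within 1.6 kcal/mol of that: of the steps counted, eight of ten or more bear that out. For this step the sum of 55.6 kcal/mol and the median is 54.9 kcal/mol; the barrier at B3LYP-D3(BJ)/def2-SVP is 54.9 kcal/mol, 0.0 kcal/mol away, within the allowance; without the median the distance is 0.7 kcal/mol. The 116 steps counted include this step.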